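The forecaster could see the structures and the list of bonds that change. It saw no number of the calculation. So I begin where it began, with the drawing: `FC(F)(F)[C:7]1=[C:2](F)[C:3](=[O:8])[C:9](=[O:5])[O:10]1>>[O+:5]#[C-:9].FC(F)(F)[C:7](=[O:10])[C:2](F)=[C:3]=[O:8]`.

The step drawn here, read from left to right, is a loss of carbon monoxide from a furan-2,3-dione to an alpha-oxoketene.

I read the ring. It has five atoms: C7, C2, C3, C9 and O10. C7 carries the trifluoromethyl group and C2 carries a fluorine. C3 and C9 are neighbouring carbonyl carbons, with O8 on C3 and O5 on C9. C7 and C2 share the ring double bond. That settles the starting material.

Now the changes. C9 leaves with O5 as carbon monoxide, and C9-O5 rises to a triple bond. Two bonds break, O10-C9 and C9-C3, and both sit at C9. O10-C7 rises to a double bond. C2-C7 drops to a single bond. C3-C2 rises to a double bond, so C3 ends as the ketene carbon with O8 still on it. I have the bookkeeping.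

Now the forecaster's reasoning. The forecaster reasoned that a bond between two adjacent carbonyl carbons is weak. It expected C9-C3 to be the bond that stretches most at the transition state. The forecaster argued that the lone pairs of O10 would hold C9 until the carbonyl at C3 had largely become the ketene. It expected O10-C9 to stretch less. The forecaster judged that the fluorine and the trifluoromethyl group would neither strongly assist nor strongly hinder the electron flow. It expected the barrier of a typical dicarbonyl ring losing carbon monoxide. The forecaster reasoned that the ketene and the carbon monoxide gain their stabilisation only after much stretching. It concluded that the transition state should be central.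

I go to the geometry and take the bond between the two carbonyl carbons. The optimised structures have a C9-C3 distance of 1.56 Å at the reactant end of the path and a C9-C3 distance of 2.08 Å at the transition state. The forecast of 2.00 Å for C9-C3 is 0.08 Å shorter than the calculated value and counts as a hit.

Turning to the ring oxygen, the path carries an O10-C9 distance of 1.39 Å at the reactant end of the path and an O10-C9 distance of 2.22 Å at the transition state. The forecast of 1.75 Å for O10-C9 is 0.47 Å shorter than the calculated value. The guess that C9-C3 would stretch most does not hold: O10-C9 stretches more.

Now the electrons. The charges are IAO charges and the bond orders are of Wiberg's kind, in the IAO basis, at B3LYP-D3(BJ)/def2-SVP. At the saddle point the calculation has a bond order of 0.16 for O10-C9 at the transition state and a bond order of 0.35 for C9-C3. O10-C9 stands at 84% of its change in bond order, and C9-C3 stands at 60% of its change in bond order. On average the two breaking bonds stand at 72% of their change in bond order. The blind forecast that the transition state would be central does not hold: the saddle point is late.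

I want the timing too. Along the path C9-C3 lags behind O10-C9. The path runs in one stage. I note a synchronicity of 0.83 at the transition state.

I move on to the bonds that stay. Along the chain through C7, C2 and C3 the calculation shows a bond order of 1.66 for O10-C7 at the transition state, a bond order of 1.19 for C2-C7 and a bond order of 1.38 for C3-C2. The two carbonyl groups carry a bond order of 2.46 for C9-O5 and a bond order of 1.98 for C3-O8.

Charges next, atom by atom. C9 carries 0.47 e on C9 at the reactant end of the path and 0.29 e on C9 at the transition state. C3 holds 0.28 e on C3 at the reactant end of the path and 0.40 e on C3 at the transition state. O10 has -0.30 e on O10 at the reactant end of the path and -0.38 e on O10 at the transition state.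

That leaves the energy. Barriers are counted from the reactant at its lowest located minimum; unless something else is named they are given in free energy (harmonic, 1 atm), in the gas phase, at PBE0-D3(BJ)/def2-TZVP//B3LYP-D3(BJ)/def2-SVP. For the step as drawn the calculation has a reaction energy in free energy (harmonic, 1 atm) between the separate, relaxed molecules of the two sides at PBE0-D3(BJ)/def2-TZVP//B3LYP-D3(BJ)/def2-SVP in the gas phase that comes to 12.9 kcal/mol. Now the climb itself. The calculation arrives at a barrier of 28.8 kcal/mol in free energy (harmonic, 1 atm) above the reactant at its lowest located minimum at PBE0-D3(BJ)/def2-TZVP//B3LYP-D3(BJ)/def2-SVP in the gas phase. The blind forecast of 31.0 kcal/mol for the barrier in free energy (harmonic, 1 atm) above the reactant at its lowest located minimum at PBE0-D3(BJ)/def2-TZVP//B3LYP-D3(BJ)/def2-SVP in the gas phase lies 2.2 kcal/mol over the calculated value. For steps of this kind the more reliable ωB97M-V/def2-TZVP puts the reaction energy about 11 kcal/mol lower than PBE0-D3(BJ)/def2-TZVP does, which would make it about +2 kcal/mol in free energy for this step. For steps of this kind ωB97M-V/def2-TZVP puts the barrier about 5 kcal/mol lower than PBE0-D3(BJ)/def2-TZVP does.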